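`CC(C)/[CH:9]=[S+:7]/[O-:1].NC(=O)[CH:4]=[CH2:5]`

Which groups sit at the reacting atoms? You find an isopropyl group on C9, a carbamoyl group on C4 and two hydrogens on C5, in the reaction as drawn: `CC(C)/[CH:9]=[S+:7]/[O-:1].NC(=O)[CH:4]=[CH2:5]>>CC(C)[C@H:9]1[S:7][O:1][C@H:4](C(N)=O)[CH2:5]1`. The step drawn here, read from left to right, is a 1,3-dipolar cycloaddition of a sulfine (a thiocarbonyl oxide) to an alkene. This sulfine has two forms, and this step starts from the one with the larger group on carbon across from the oxygen; its barrier and reaction energy count from that form alone. What is each molecule? In `CC(C)/[CH:9]=[S+:7]/[O-:1]`, the sulfine, C9 also carries one hydrogen and is double-bonded to S7; S7 bears a formal positive charge and O1, bonded to S7, a formal negative charge. In `[CH2:5]=[CH:4]C(N)=O`, the alkene, C4 and C5 share the double bond, and C4 also carries one hydrogen. Which bonds change? C9-C5 forms and O1-C4 forms, while C9-S7 drops to a single bond and C5-C4 drops to a single bond. What comes out? You get `CC(C)[C@@H:9]1[CH2:5][C@@H:4](C(N)=O)[O:1][S:7]1`, a ring of five atoms running C9, S7, O1, C4, C5, with C9 and C4 as its two stereocentres. The transition state is exo, with the carbamoyl group's carbonyl s-cis to the reacting C5-C4 double bond. Barriers are told in electronic energy, at B3LYP-D3(BJ)/def2-SVP; nothing was optimised in a solvent model: the gas-phase geometries are kept, and the energy in such a model is computed on them as they are; every barrier is taken from the separated molecules. For this step the calculation gives a barrier of 2.9 kcal/mol in the gas phase and of 5.4 kcal/mol in a conductor-like polarizable continuum model of toluene, a shift of +2.5 kcal/mol with the change of medium. In the class as counted, 492 steps, the same change of medium shifts the barrier by +1.3 kcal/mol in the median, and by +0.7 kcal/mol to +1.9 kcal/mol in eight of ten; this step, itself counted, lies above that span. With a further step of the class in view, the barrier in the conductor-like model of toluene is estimated as the one in the gas phase plus 1.3 kcal/mol; that estimate has a margin of 0.6 kcal/mol, the span's greatest distance from the median; the margin tells how well the one medium's barrier can stand in for the other's, nothing on the continuum model's accuracy. With this step's own numbers the rule reads 2.9 kcal/mol plus 1.3 kcal/mol, or 4.2 kcal/mol; in the conductor-like model of toluene the calculation finds 5.4 kcal/mol, a distance of 1.2 kcal/mol, outside the margin; had nothing been added, 2.5 kcal/mol would lie between the two. A basis as small as def2-SVP describes oxidised sulfur poorly. With the geometries unchanged, a better level, ωB97M-V/def2-TZVP, gives this step a gas-phase barrier of 14.8 kcal/mol.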